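`C=C/[CH:7]=[N+:1](/C)[O-:3].C[C:8]#[C:5]c1ccoc1`

Notes to self on this step. The ring to keep in view has five atoms: C7, N1 and O3 from one partner, C5 and C8 from the other. The reaction as drawn is `C=C/[CH:7]=[N+:1](/C)[O-:3].C[C:8]#[C:5]c1ccoc1>>C=C[C@H:7]1[N:1](C)[O:3][C:5](c2ccoc2)=[C:8]1C`.

The step drawn here, read from left to right, is a 1,3-dipolar cycloaddition of a nitrone to an alkyne.

Reading the left-hand partner along its chain: C7 carries one hydrogen and the vinyl group and is double-bonded to N1. N1 bears a methyl group and the formal positive charge. O3 is bonded to N1 and has the formal negative charge. On the other partner, C8 carries a methyl group, C5 carries the furan ring, and C8 and C5 are joined by a triple bond.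

Now the changes that the drawing demands. Two bonds form, C7-C8 and O3-C5. C7-N1 drops to a single bond. C8-C5 is drawn as a double bond on the right-hand side. Going round the new ring in the drawn product: O3 to C5, C5 to C8, C8 to C7, C7 to N1, and N1 back to O3. The methyl group stays on C8 and the furan ring on C5, while the vinyl group stays on C7, which is drawn as a stereocentre. N1 and O3 are neutral in the drawn product.

That is all the drawing offers. The energies and the distances along the path have to come from the calculation, and two conventions apply to them. Unless something else is named, barriers are counted from the complex of the two partners and given in electronic energy, in the gas phase, at B3LYP-D3(BJ)/def2-SVP. Also, the bond orders are of Wiberg's kind, in the IAO basis.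

The pairs to watch are C7 with C8 and O3 with C5. 1% of the way along the stretch of the path in which the bonds change, the electronic energy at B3LYP-D3(BJ)/def2-SVP in the gas phase lies 10.6 kcal/mol above the complex of the two partners; C7-C8 measures 2.72 Å (bond order 0.04), O3-C5 measures 2.48 Å (0.06).

Where does the transition state lie? The transition state lies at 43% of the stretch of the path in which the bonds change.

How high is it? The computed climb comes out as a 20.9 kcal/mol barrier at B3LYP-D3(BJ)/def2-SVP in the gas phase, in electronic energy, above the complex of the two partners. Beside it stands a 22.5 kcal/mol barrier at ωB97M-V/def2-TZVP//B3LYP-D3(BJ)/def2-SVP in the gas phase, in electronic energy, above the complex of the two partners.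

How far have the two forming bonds come at the transition state? At the transition state the two forming bonds stand, on average, at 33% of their change in bond order; under 40% counts as early and over 60% as late, so it is early; the per cent of the stretch measures something else, the place on the way. The path has a single stage.

Back to C7-C8 and O3-C5 now. 98% of the way along the stretch of the path in which the bonds change, the electronic energy at B3LYP-D3(BJ)/def2-SVP in the gas phase lies 18.4 kcal/mol below the complex of the two partners; C7-C8 measures 1.56 Å (bond order 0.93), O3-C5 measures 1.47 Å (0.95). At 98% of that stretch the path is not yet at its end: the energy there lies 12.3 kcal/mol above the minimum at the product end of the path. Overall, the step has a -30.7 kcal/mol reaction energy at B3LYP-D3(BJ)/def2-SVP in the gas phase, in electronic energy, between the minima at the two ends of the path.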